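`C[C:5](c1ccccc1)=[N+:7]=[N-:6].C1[CH:2]=[CH:8]1`

Which bonds have to be made and broken, and where do C5, C2, N6 and C8 sit? You can read that off the step as drawn: `C[C:5](c1ccccc1)=[N+:7]=[N-:6].C1[CH:2]=[CH:8]1>>C[C@@:5]1(c2ccccc2)[N:7]=[N:6][C@@H:8]2C[C@H:2]12`. The step drawn here, read from left to right, is a 1,3-dipolar cycloaddition of a diazo compound to an alkene.

Start on the left. What is the diazo compound? Its carbon, C5, bears a methyl group and a phenyl ring, and a chain runs from it through N7 to the end nitrogen, N6. As drawn, C5 is double-bonded to N7 and N7 is double-bonded to N6; N7 carries a formal positive charge and N6 a formal negative charge.

And the alkene? It is cyclopropene, a ring of three carbons. C2 and C8 share the double bond, each of them bears one hydrogen, and the third ring member is a methylene carbon whose bonds stay as drawn.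

Now the changes, which you can name atom by atom. Two bonds form: C5-C2 joins the diazo carbon to one alkene carbon, and N6-C8 joins the end nitrogen to the other. C5-N7 drops to a single bond. C2-C8 drops to a single bond as well, and the three-membered ring stays closed.

What is new in the product? You now have a ring of five atoms, C5, N7, N6, C8 and C2, fused to the three-membered ring along C2-C8. A double bond joins N7 and N6, and neither nitrogen carries a formal charge. C5 has four single bonds, to the methyl group, the phenyl ring, N7 and C2. C5, C2 and C8 are all drawn as stereocentres.

B3LYP-D3(BJ)/def2-SVP, gas phase, for energies, geometries and harmonic frequencies alike; in this class two molecules meet at the saddle point, and both barriers count from the separated molecules. Added here is the change in zero-point energy, the energy that a molecule's vibrations keep even at absolute zero. 5.4 kcal/mol in electronic energy, 6.5 kcal/mol with zero-point energy: a correction of +1.1 kcal/mol. Four in five of 641 counted reactions of the class show a correction from +1.2 kcal/mol to +2.0 kcal/mol, median +1.6 kcal/mol. What to try on a further reaction of the class: add 1.6 kcal/mol, allow a margin of 0.4 kcal/mol; at least four cases in five stayed inside that. Here: 5.4 kcal/mol plus 1.6 kcal/mol makes 7.0 kcal/mol, against 6.5 kcal/mol computed: 0.5 kcal/mol apart, outside the margin.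

How often such an estimate holds was counted on some computed cases of the class; for further cases it may hold less often.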